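Notes to self on the break-up of `C=[c:8]1[nH:4][nH][c:2](=O)[c:1]1=C`. The forecaster could see the drawn structures, the list of bonds that change, and the method; no geometry, no energy, no bond order of the saddle point was available to it. What anyone reads off the drawing: the reactant is a five-membered ring holding two neighbouring nitrogens, a carbonyl carbon C2, and two carbons C1 and C8 that each carry an exocyclic methylene group. The labelled reaction is `C=[c:1]1[c:2](=O)[nH][nH:4][c:8]1=C>>C=[C:1]=[C:8]=C.O=[C:2]1N[NH:4]1`. N4-C2 forms, C2-C1 breaks, N4-C8 breaks. The carbonyl carbon and the two nitrogens end up as the three-membered ring `O=[C:2]1N[NH:4]1`, and the four carbons leave as the cumulene `C=[C:1]=[C:8]=C`. The reacting atoms N4, C2, C1 and C8 form a ring of four atoms at the transition state.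

Now the forecast, in short. The forecaster reasoned that the products should lie high above the reactant, since a small ring with a trigonal carbonyl carbon would be costly and four carbons would have to straighten out of the angles of a five-membered ring. It thought that the delocalisation among the carbonyl group, the nitrogen lone pairs and the exocyclic double bonds would largely be given up. From such high-lying products the forecaster inferred that the transition state should look like them, that is, late. For the geometry it expected C2-C1 to be almost cut and long, and it expected N4-C2 to stand not much beyond an ordinary single bond. The forecaster argued that the lone pair on N4 would help the attack on C2, but that the carbonyl oxygen could not make up for the cost of the small ring. The barrier was expected to be very high.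

On to the computed geometry, bond by bond. The new bond starts the tour: the optimised saddle point has N4-C2 measuring 1.50 Å at the transition state, and the path ends with N4-C2 measuring 1.38 Å at the product end of the path. The blind forecast of 1.75 Å for N4-C2 at the transition state is 0.25 Å longer than the calculated value.

Next the carbon-carbon bond that has to go. The calculation starts from C2-C1 measuring 1.50 Å at the reactant end of the path and reaches C2-C1 measuring 1.71 Å at the transition state. For this distance, the forecast of 2.15 Å for C2-C1 is 0.44 Å longer than the calculated value.

Then the nitrogen-carbon bond that breaks. For completeness I note N4-C8 measuring 1.42 Å at the reactant end of the path and N4-C8 measuring 2.32 Å at the transition state.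

How far has each bond come? A convention to fix beforehand: by bond order is meant the Wiberg bond order in the IAO basis, by charge the IAO charge, at B3LYP-D3(BJ)/def2-SVP. At the saddle point I find an N4-C2 bond order of 0.79 at the transition state, a C2-C1 bond order of 0.62 and an N4-C8 bond order of 0.17. As progress, N4-C2 has covered 77% of the way to its product bond order, and N4-C8 has covered 84% of the way to its product bond order. In contrast, C2-C1 has covered 37% of the way to its product bond order. On average the three forming and breaking bonds stand at 66% of their change in bond order. The bond C8-C1, which only changes its order, shows a C8-C1 bond order of 1.42. The path runs in one stage, with a synchronicity of 0.78 at the transition state. On where the saddle point sits along the path, the blind forecast that the transition state would be late holds: the transition state is late.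

Charges, for my own picture of N4 as it moves: a charge of -0.27 e on N4 at the reactant end of the path against a charge of -0.40 e on N4 at the transition state. At the carbonyl carbon the same pair is a charge of 0.41 e on C2 at the reactant end of the path and a charge of 0.46 e on C2 at the transition state.

Finally the energies. Convention: energies are given in electronic energy at ωB97M-V/def2-TZVP//B3LYP-D3(BJ)/def2-SVP in the gas phase, unless something else is named, and a barrier is counted from the minimum at the reactant end of the path. The two ends of the path are separated by a 78.2 kcal/mol reaction energy in electronic energy between the minima at the two ends of the path at ωB97M-V/def2-TZVP//B3LYP-D3(BJ)/def2-SVP in the gas phase. The climb to the saddle point is a barrier in electronic energy above the minimum at the reactant end of the path at ωB97M-V/def2-TZVP//B3LYP-D3(BJ)/def2-SVP in the gas phase that comes to 121.1 kcal/mol. The blind forecast of 68.0 kcal/mol for the barrier in electronic energy above the minimum at the reactant end of the path at ωB97M-V/def2-TZVP//B3LYP-D3(BJ)/def2-SVP in the gas phase lies 53.1 kcal/mol under the calculated value.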